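A: In `n1c(N)nc2c(c1Cl)ncn2C[C@H](NC(=O)Nc1ccccc1)[C@@]([O-:8])(OC)[NH+:10]1CCCC1.[c:3]1(cccc[nH:7]1)=[O:2]>>c1ccccc1NC(=O)N[C@H]([C@@]([N:10]1CCCC1)([OH:8])OC)Cn1cnc2c1nc(N)nc2Cl.[n:7]1[c:3](cccc1)[OH:2]` the bonds to make are O8-H7 and H10-O2, and the bonds to break are N10-H10 and N7-H7.

B: The step is a proton relay by way of 2-pyridone which converts a zwitterionic tetrahedral adduct into the neutral form. What stands on the reacting atoms of the substrate?

A: O8 and N10 are both bonded to one carbon, which also bears a methoxy group and a side chain with a urea group. O8 carries a formal negative charge. N10 carries a formal positive charge and is bonded to H10. The pyrrolidine ring has five members.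

B: And the partner, the pyridone `c1c[nH]c(=O)cc1`?

A: Its ring has six members. N7 is bonded to H7, and the neighbouring C3 carries O2 as a carbonyl group. In the product `c1cc[n:7][c:3]([OH:2])c1`, O2 is bonded to the former H10 and N7 carries no hydrogen.

B: How long are the two bonds to break, among the reactants?

A: The optimised structure has N10-H10 measuring 1.05 Å at the start of the path and N7-H7 measuring 1.05 Å at the path's reactant end.

B: Which of them has stretched further at the transition state?

A: N10-H10 at the saddle point, 1.16 Å, is shorter than N7-H7, 1.34 Å.

B: And the two new bonds to oxygen, how do they compare there?

A: H10-O2 at the saddle point, 1.35 Å, is longer than O8-H7, 1.16 Å. For comparison, the computation shows an O8-H7 separation of 1.00 Å at the product end and H10-O2 measuring 1.00 Å at the product end.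

B: Lengths alone leave open how much bonding each hydrogen shares with each neighbour. What is there to add?

A: For the next numbers, GFN2-xTB yielded the bond orders, of Wiberg's kind. The two new bonds show a bond order of 0.50 for O8-H7 at the saddle point and a bond order of 0.29 for H10-O2. The two old ones show a bond order of 0.59 for N10-H10 and a bond order of 0.37 for N7-H7. The carbonyl bond of the partner shows a bond order of 1.34 for O2-C3.

B: Now the energies. How high is the climb?

A: For these, barriers count from the path's first minimum, in gas-phase free energy (298 K and 1 atm, low modes treated after Grimme), where nothing else is named; at the reactant end the molecules lie together as a single complex. A neural network potential named OrbMol v2 yielded both geometries and energies. The climb comes out as a barrier of 1.6 kcal/mol. The path was traced from a single starting conformer.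

B: And the products?

A: The step has a reaction energy of -1.5 kcal/mol, from the first minimum to the last, where the products stay together as one complex. The potential was built to copy ωB97M-V/def2-TZVPD. To agree with DFT on like steps, the energy of the saddle point was lowered by three tenths of a kcal/mol.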